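`N#Cc1ccc([N:9]=[N+:7]=[N-:6])cc1.CO[CH:5]=[CH2:8]>>CO[C@@H:5]1[N:6]=[N:7][N:9](c2ccc(C#N)cc2)[CH2:8]1`

`N#Cc1ccc([N:9]=[N+:7]=[N-:6])cc1.C[CH:5]=[CH2:8]>>C[C@H:5]1[N:6]=[N:7][N:9](c2ccc(C#N)cc2)[CH2:8]1`

Each of the two reactions drawn here, read from left to right, is a 1,3-dipolar cycloaddition of an azide to an alkene.

What stays the same in the methoxy member and the methyl member is the azide and the set of bonds that change. The azide is a benzene ring carrying a cyano group and, para to it, a chain of three nitrogens: N9 is bonded to the ring, N7 is the central nitrogen with the formal positive charge, and N6 is the end nitrogen with the formal negative charge. The alkene has a carbon-carbon double bond between C5 and C8; C8 is a methylene end, and C5 holds one hydrogen and the substituent. In both reactions two bonds form: N9-C8 and N6-C5. N9-N7 drops to a single bond, and C8-C5 drops to a single bond; no bond is drawn as breaking outright. The one change between the members is the group on C5: a methoxy group, bonded through its oxygen, in the methoxy member, and a methyl group in the methyl member. That group sits directly on C5, an atom that gains a bond. Each product is a ring of five atoms, N9, N7, N6, C5 and C8, with a double bond between N6 and N7. N9 carries the cyanophenyl ring, C8 is a ring methylene, and C5 carries the methoxy group or the methyl group.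

A gap is called only where it is larger than 1.0 kcal/mol; every barrier below is an electronic energy in the gas phase; a barrier means, for both members, the height above the separated molecules; no structure is optimised anew for either level: the geometries are those of B3LYP-D3(BJ)/def2-SVP. At B3LYP-D3(BJ)/def2-SVP, the methoxy member has a barrier of 16.6 kcal/mol and the methyl member one of 13.1 kcal/mol; the methyl member's is the lower by 3.5 kcal/mol. At ωB97M-V/def2-TZVP the barrier is 23.3 kcal/mol for the methoxy member and 19.6 kcal/mol for the methyl member, a gap of 3.7 kcal/mol with the methyl member as the lower. With the change of level the methoxy member's barrier moves by +6.7 kcal/mol and the methyl member's by +6.5 kcal/mol; the gap between the two, counted as the methyl member's barrier less the methoxy member's, changes from -3.5 kcal/mol to -3.7 kcal/mol, by 0.2 kcal/mol. Across 490 counted pairs of 505 reactions in this class, the median size of a barrier's move is 6.2 kcal/mol, that of a gap's move 0.4 kcal/mol; 0.8 kcal/mol or less is the move of eight gaps in ten; counted over the 278 pairs whose gap is called at B3LYP-D3(BJ)/def2-SVP: the same order at ωB97M-V/def2-TZVP in 240, the other order in none, too close to call in 38; this pair is one of those counted. If a further pair of this class is in question, the estimate of the gap at ωB97M-V/def2-TZVP is the gap at B3LYP-D3(BJ)/def2-SVP, to within 0.8 kcal/mol in eight cases of ten; a single barrier is another matter: its median move, 6.2 kcal/mol, is at least twice the gap's, 0.4 kcal/mol; these numbers leave aside how near either level comes to the truth. The gap of this pair moves by 0.2 kcal/mol, which lies within the 0.8 kcal/mol that covers eight cases of ten; the methyl member has the lower barrier at B3LYP-D3(BJ)/def2-SVP and at ωB97M-V/def2-TZVP alike: the order holds.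

How often such an estimate holds was counted on some computed cases of the class; for further cases it may hold less often.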